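`O=[C:2]1[CH2:3][C@H:9](c2ccncc2)[O:8]1>>O=[C:2]=[O:8].c1cc([CH:9]=[CH2:3])ccn1`

`O=[C:2]1[CH2:3][C@H:9](c2ccc(Br)cc2)[O:8]1>>O=[C:2]=[O:8].Brc1ccc([CH:9]=[CH2:3])cc1`

Each of the two reactions drawn here, read from left to right, is a loss of carbon dioxide from a beta-lactone ([2+2] cycloreversion to an alkene).

The one change between the two drawings is the aromatic ring on C9. The 4-pyridyl member carries a pyridine ring joined through the carbon opposite its nitrogen; the 4-bromophenyl member carries a benzene ring with a bromine opposite the point of attachment. Each starting material is a four-membered lactone. Going round that ring, one meets the carbonyl carbon C2, the methylene C3, then C9, which holds one hydrogen and the aromatic ring, and finally the ring oxygen O8, which closes back onto C2. In both members the same two ring bonds break, C3-C2 and C9-O8. The two ring bonds that remain, C3-C9 and O8-C2, each rise to a double bond. The changed group sits directly on an atom that loses a bond: C9 gives up its oxygen and keeps the aromatic ring. The bromine and the pyridine nitrogen stand further off, at the opposite end of that ring. The lactone splits into two molecules. C2 and O8, with the carbonyl oxygen, make carbon dioxide in both members. C3 and C9 make a vinyl group, which gives a vinyl-substituted pyridine from the 4-pyridyl member and a bromostyrene from the 4-bromophenyl member.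

One set of geometries, from B3LYP-D3(BJ)/def2-SVP, serves both levels; electronic energy and the gas phase apply to every barrier here; the zero of both barriers is the reactant at its lowest located minimum; at 1.0 kcal/mol or less a gap counts as too close to call.

For the 4-pyridyl member the barrier at B3LYP-D3(BJ)/def2-SVP is 35.2 kcal/mol, for the 4-bromophenyl member it is 32.0 kcal/mol; the 4-bromophenyl member's is the lower by 3.2 kcal/mol.

At ωB97M-V/def2-TZVP one finds a barrier of 42.0 kcal/mol for the 4-pyridyl member and of 39.2 kcal/mol for the 4-bromophenyl member: the 4-bromophenyl member has the lower barrier, by 2.8 kcal/mol.

Going from B3LYP-D3(BJ)/def2-SVP to ωB97M-V/def2-TZVP, the barrier of the 4-pyridyl member moves by +6.8 kcal/mol, that of the 4-bromophenyl member by +7.2 kcal/mol; the gap between the two, counted as the 4-bromophenyl member's barrier less the 4-pyridyl member's, changes from -3.2 kcal/mol to -2.8 kcal/mol, by 0.4 kcal/mol.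

Among 196 counted pairs that 106 reactions of the class form, a single barrier moves by a median of 6.1 kcal/mol, the gap of a pair by a median of 0.8 kcal/mol, signs left aside; eight of ten gaps stay within 2.0 kcal/mol; counted over the 151 pairs whose gap is called at B3LYP-D3(BJ)/def2-SVP: the same order at ωB97M-V/def2-TZVP in 119, the other order in 4, too close to call in 28; this pair is among those counted.

Where a further pair of the class comes in, carry the gap over from B3LYP-D3(BJ)/def2-SVP to ωB97M-V/def2-TZVP unchanged and allow 2.0 kcal/mol, which covers eight cases of ten; a barrier by itself moves by 6.1 kcal/mol in the median, at least twice as far as a gap (0.8 kcal/mol); none of these numbers says how accurate either level is.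

The gap of this pair moves by 0.4 kcal/mol, which lies within the 2.0 kcal/mol that covers eight cases of ten; the order of the two holds, with the 4-bromophenyl member the lower at B3LYP-D3(BJ)/def2-SVP as at ωB97M-V/def2-TZVP.

How often such an estimate holds was counted on some computed cases of the class; for further cases it may hold less often.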